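A: Start with the drawing. `CO[C:8]1=[C:5](C2OCCO2)[C@H:1]2CC[C@@H:6]1[C:9]2=[O:4]` is a bridged ketone: the carbonyl carbon C9 spans the two bridgeheads C1 and C6. C5 and C8 share a double bond, with a methoxy group on C8 and a cyclic acetal group on C5.

B: And the other molecule?

A: `CO[C:8]1=[C:5](C=O)[C@H:1]2CC[C@@H:6]1[C:9]2=[O:4]` carries a formyl group on C5, and everything else is the same.

B: Where does that group stand relative to the reacting atoms?

A: C5 is bonded to C1, a bridgehead that loses its bond to C9. C1-C9 and C6-C9 break, and carbon monoxide leaves. C1-C5 and C8-C6 rise to double bonds, C9-O4 rises to a triple bond, and C5-C8 drops to a single bond. The varied group therefore sits on a carbon of the forming diene.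

B: What would one forecast from the structures alone?

A: The forecaster reasoned that anything stabilizing a delocalized diene-like framework at the transition state should lower the barrier. The forecaster argued that the saturated carbon of the acetal group could not extend the pi system of the forming diene. The forecaster pictured the formyl group conjugating with the C5 alkene, and that delocalization should grow as the diene forms. The forecaster concluded that the formyl member would have the lower barrier, and it guessed a size for the gap. What follows is electronic energy at ωB97M-V/def2-TZVP on geometries from B3LYP-D3(BJ)/def2-SVP in the gas phase wherever nothing else is named, with each barrier counted from the reactant at its lowest located minimum. The blind forecast that the formyl member would have the lower barrier holds: the barrier in electronic energy above the reactant at its lowest located minimum at ωB97M-V/def2-TZVP//B3LYP-D3(BJ)/def2-SVP in the gas phase for the 1,3-dioxolan-2-yl member, 38.3 kcal/mol, is higher than that for the formyl member, 36.8 kcal/mol. As for the margin, the blind forecast of 2.0 kcal/mol for the gap by which the formyl member would lie below the other, both barriers taken in electronic energy above the reactant at its lowest located minimum at ωB97M-V/def2-TZVP//B3LYP-D3(BJ)/def2-SVP in the gas phase, came out 0.5 kcal/mol too large, which counts as a hit.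

B: Put as one difference between the members?

A: In the calculation, the barrier in electronic energy above the reactant at its lowest located minimum at ωB97M-V/def2-TZVP//B3LYP-D3(BJ)/def2-SVP in the gas phase of the 1,3-dioxolan-2-yl member lies 1.5 kcal/mol above that of the formyl member.

B: How do the two transition states look, bond by bond?

A: By bond order is meant the Wiberg bond order in the IAO basis, by charge the IAO charge, at B3LYP-D3(BJ)/def2-SVP. The bond to ask about at the neighbour of C5 is C1-C9. C1-C9 stands at 53% of its change in bond order at the transition state of the 1,3-dioxolan-2-yl member, and C1-C9 stands at 48% of its change in bond order at the transition state of the formyl member.

B: And C6-C9, at the other bridgehead?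

A: The share of its change in bond order that C6-C9 has made at the transition state of the formyl member, 72%, is larger than that at the transition state of the 1,3-dioxolan-2-yl member, 58%. Within the formyl member, at the transition state of the formyl member, C1-C9 is less advanced than C6-C9. On the position along the path, the transition state is central in both members.

B: Which charges can be set side by side?

A: At the bridgehead next to the group, the charge on C1 at the transition state of the formyl member, -0.06 e, is more positive than that at the transition state of the 1,3-dioxolan-2-yl member, -0.10 e. On the departing carbon, the charge on C9 at the transition state of the formyl member, 0.21 e, is more positive than that at the transition state of the 1,3-dioxolan-2-yl member, 0.18 e.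

B: Where does the step end?

A: With the separated products, the reaction energy in electronic energy between the separate, relaxed molecules of the two sides at ωB97M-V/def2-TZVP//B3LYP-D3(BJ)/def2-SVP in the gas phase for the 1,3-dioxolan-2-yl member, 5.7 kcal/mol, is lower than that for the formyl member, 7.5 kcal/mol.

B: And the barriers on the geometry's own footing?

A: There, the barrier in electronic energy above the reactant at its lowest located minimum at B3LYP-D3(BJ)/def2-SVP in the gas phase for the formyl member, 35.2 kcal/mol, and that for the 1,3-dioxolan-2-yl member, 34.9 kcal/mol, are about the same.

B: Does the barrier go along with the share of change that C6-C9 has made at the transition state?

A: In this pair the lower barrier in electronic energy above the reactant at its lowest located minimum at ωB97M-V/def2-TZVP//B3LYP-D3(BJ)/def2-SVP in the gas phase goes with the larger share of its change in bond order that C6-C9 has made at the transition state.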